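What sits on and next to the reacting atoms can be read off the structures as drawn: `[CH:8]#[N+:1][CH2-:3].CC(C)(C)C(=O)[CH:7]=[CH2:6]>>CC(C)(C)C(=O)[C@@H:7]1[CH2:3][N:1]=[CH:8][CH2:6]1`. As drawn, from left to right, this step is a 1,3-dipolar cycloaddition of a nitrile ylide to an alkene. The nitrile ylide `[CH:8]#[N+:1][CH2-:3]` is a chain of three heavy atoms and carries no substituent beyond hydrogen. C8, at one end, bears a single hydrogen and is joined to N1 by a triple bond. N1 carries the formal positive charge and has no hydrogen. C3, at the other end, is a methylene carbon with the formal negative charge. The alkene `CC(C)(C)C(=O)[CH:7]=[CH2:6]` has its double bond between C6 and C7. C6 is a terminal methylene carbon with nothing on it beyond its two hydrogens. C7 bears one hydrogen and a carbonyl carbon, and that carbonyl carbon carries a tert-butyl group; the alkene is thus substituted at one end alone. No bond to the carbonyl carbon and no bond within the tert-butyl group changes in this step. The labels fix the pairing of the ends: C8 meets C6, the unsubstituted end of the alkene, and C3 meets C7, the carbon that holds the carbonyl group. Two bonds form, C8-C6 and C3-C7, and C6-C7 drops to a single bond. N1-C3 is drawn as a single bond on both sides of the arrow. The product `CC(C)(C)C(=O)[C@@H:7]1[CH2:3][N:1]=[CH:8][CH2:6]1` holds a new ring of five atoms, with a carbon-nitrogen double bond in it and no formal charges. C7 is now a stereocentre, bearing a hydrogen and the carbonyl group with its tert-butyl group; C3 and C6 are ring methylene carbons, and C8 keeps its hydrogen. Both barriers are electronic energies in the gas phase, counted from the complex of the two partners, on geometries from B3LYP-D3(BJ)/def2-SVP. Counted from the separated molecules this step's barrier at B3LYP-D3(BJ)/def2-SVP is negative, -3.3 kcal/mol: the two first bind to a complex 5.6 kcal/mol below them, and the saddle point still lies below where they started; so the barriers here count from that complex. One caution: in a basis of this size each partner borrows the other's basis functions once the two are close, which lowers the complex and the transition state by a few kcal/mol against the separated molecules (basis-set superposition). From B3LYP-D3(BJ)/def2-SVP to B3LYP-D3(BJ)/def2-TZVP this step's barrier goes from 2.3 kcal/mol to 2.6 kcal/mol: by +0.3 kcal/mol. That move has a median of +0.3 kcal/mol in its class (193 steps computed alike) and runs from -0.3 kcal/mol to +0.7 kcal/mol in eight of ten: this step lies inside that span. Between B3LYP-D3(BJ)/def2-SVP and B3LYP-D3(BJ)/def2-TZVP the class's median move is small, +0.3 kcal/mol: on a next step of this class computed alike it is the allowance that counts: 0.6 kcal/mol around the barrier at B3LYP-D3(BJ)/def2-SVP with the median added, as in eight of ten or more of these steps. For this step too the sum came within the allowance: 2.6 kcal/mol, 0.0 kcal/mol from its barrier at B3LYP-D3(BJ)/def2-TZVP; without the median added the miss is 0.3 kcal/mol; this step is itself among the 193 steps counted.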